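`FC(F)(F)[C:4]([CH:3]=[CH2:1])=[CH2:7].C/[CH:6]=[CH:2]/[N+](=O)[O-]>>C[C@H:6]1[CH2:7][C:4](C(F)(F)F)=[CH:3][CH2:1][C@@H:2]1[N+](=O)[O-]`

`FC(F)(F)[C:4]([CH:3]=[CH2:1])=[CH2:7].C/[CH:6]=[CH:2]/C#N>>C[C@@H:6]1[CH2:7][C:4](C(F)(F)F)=[CH:3][CH2:1][C@H:2]1C#N`

Each of the two reactions drawn here, read from left to right, is a Diels-Alder reaction.

One group separates the two drawings: the substituent on C2 is a nitro group in the nitro member and a cyano group in the cyano member. The nitro group is attached through its nitrogen, the cyano group through its carbon. The diene is the same molecule in both, a four-carbon chain running C7, C4, C3, C1, with a methylene at each end and a trifluoromethyl group on C4. Its partner in each case is a trans alkene with its double bond between C2 and C6, a methyl group on C6 and the changed group on C2.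

Two bonds form in both members: C1-C2 and C7-C6. No bond breaks outright. The double bonds C1-C3, C4-C7 and C2-C6 each drop to a single bond, and C3-C4 rises to a double bond. C2 takes one of the new bonds, so the changed group sits directly on a reacting atom. Each product is a cyclohexene, its six-membered ring made of C1, C2, C6, C7, C4 and C3, with the ring double bond between C3 and C4. The trifluoromethyl group stays on C4, the methyl group on C6, and C2 carries the nitro group in the nitro member and the cyano group in the cyano member.

Every barrier below is an electronic energy at B3LYP-D3(BJ)/def2-SVP; at 1.0 kcal/mol or less a gap counts as too close to call; either member's barrier starts from the separated molecules; both media use one set of geometries, optimised in the gas phase. The members are compared by their endo transition states, and the exo ones are left out.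

The nitro member comes to a barrier of 9.9 kcal/mol in the gas phase, the cyano member to one of 14.2 kcal/mol; the gap is 4.3 kcal/mol, and the lower barrier is the nitro member's.

In a conductor-like polarizable continuum model of toluene one finds a barrier of 9.7 kcal/mol for the nitro member and of 13.9 kcal/mol for the cyano member; the nitro member's is the lower by 4.2 kcal/mol.

Between the gas phase and the conductor-like model of toluene the two barriers move by -0.2 kcal/mol (the nitro member) and -0.3 kcal/mol (the cyano member); the cyano member's barrier less the nitro member's makes a gap of +4.3 kcal/mol before the change and of +4.2 kcal/mol after, a move of 0.1 kcal/mol.

For the 3,493 pairs counted in this class, which 3,736 reactions make up, barriers move by 0.4 kcal/mol in the median, gaps by 0.2 kcal/mol, each taken without its sign; in eight of ten pairs the gap moves by 0.5 kcal/mol at most; where the gap is called in the gas phase, in 2,041 pairs, the order holds in the conductor-like model of toluene in 1,891, turns in none and is too close to call in 150; this pair is one of those counted.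

With a further pair of the class in view, the gap in the conductor-like model of toluene is usually found within 0.5 kcal/mol of the gap in the gas phase; the barriers themselves move at least twice as far: 0.4 kcal/mol in the median against 0.2 kcal/mol; what is counted is what the change of medium does to a pair's gap, not the error of the continuum model.

With 0.1 kcal/mol, the move of this pair's gap lies within the allowance of 0.5 kcal/mol; and the order stands: the lower barrier is the nitro member's in the gas phase and in the conductor-like model of toluene.

How often such an estimate holds was counted on some computed cases of the class; for further cases it may hold less often.

Outside that comparison, on the same geometries, the more reliable ωB97M-V/def2-TZVP gives gas-phase barriers of 17.0 kcal/mol for the nitro member and 20.8 kcal/mol for the cyano member.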